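In this pair the dipole is held constant, and one alkene carbon bears the group that is changed. The dipole `[CH2:8]=[N+:2]1CCC(=O)[N-:7]1` has a methylene end, C8, double-bonded to the cationic N2, and its anionic N7 sits next to the ring carbonyl. Its partner is either `[CH2:1]=[CH:5]OC(=O)OC`, the methoxycarbonyloxy member, or `[CH2:1]=[CH:5]C1CC1`, the cyclopropyl member. In both alkenes C1 is an unsubstituted methylene end and C5 holds the varied group, attached through oxygen in the methoxycarbonyloxy member and through a ring carbon in the cyclopropyl member. The reaction as drawn for the methoxycarbonyloxy member is `O=C1CC[N+:2](=[CH2:8])[N-:7]1.COC(=O)O[CH:5]=[CH2:1]>>COC(=O)O[C@H:5]1[N:7]2C(=O)CC[N:2]2[CH2:8][CH2:1]1`. Two bonds form, C8-C1 and N7-C5, while C8-N2 and C1-C5 each drop to a single bond. The change sits directly on an atom that gains a bond.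

From these structures the forecaster reasoned that positive character would develop on C5 with C8-C1 leading. It argued that the group on C5 would have to stabilize that center. The forecaster judged the oxygen lone pair of the methoxycarbonyloxy group a stronger stabilizer than the bent ring bonds of the cyclopropyl group. It expected the carbonyl oxygen of that group to sit near the positive region of the dipole and to add an attraction. The forecaster concluded that the methoxycarbonyloxy member would have the lower barrier by a stated margin.

The setting, unless another is named: electronic energy, ωB97M-V/def2-TZVP//B3LYP-D3(BJ)/def2-SVP, the gas phase, with a barrier measured from the separated molecules. The blind forecast that the methoxycarbonyloxy member would have the lower barrier does not hold: the barrier in electronic energy above the separated molecules at ωB97M-V/def2-TZVP//B3LYP-D3(BJ)/def2-SVP in the gas phase for the methoxycarbonyloxy member, 9.3 kcal/mol, is higher than that for the cyclopropyl member, 7.7 kcal/mol. In the calculation, the barrier in electronic energy above the separated molecules at ωB97M-V/def2-TZVP//B3LYP-D3(BJ)/def2-SVP in the gas phase of the methoxycarbonyloxy member lies 1.6 kcal/mol above that of the cyclopropyl member. Now the size of that difference. The blind forecast of 1.5 kcal/mol for the gap by which the methoxycarbonyloxy member would lie below the other, both barriers taken in electronic energy above the separated molecules at ωB97M-V/def2-TZVP//B3LYP-D3(BJ)/def2-SVP in the gas phase, came out 3.1 kcal/mol too large.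

Next come the transition states, taken here in their endo form. Bond orders are Wiberg bond orders in the IAO basis and charges are IAO charges, at B3LYP-D3(BJ)/def2-SVP. The varied group stands on C5. The bond to ask about next is N7-C5, then its partner C8-C1. The two members are about the same in the share of its change in bond order that C8-C1 has made, the share of its change in bond order that N7-C5 has made, the charge on C8, the charge on N7 and the charge on C1, all at the transition state. At the transition state of the methoxycarbonyloxy member, C8-C1 is further along than N7-C5. On the position along the path, the transition state is early in both members.

That leaves C5 itself, where the varied group is attached. The charge on C5 at the transition state of the methoxycarbonyloxy member, 0.08 e, is more positive than that at the transition state of the cyclopropyl member, -0.08 e.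

Then the end of the path, where the products are `COC(=O)O[C@@H]1CCN2CCC(=O)N12` and `O=C1CCN2CC[C@H](C3CC3)N12`. The reaction energy in electronic energy between the separate, relaxed molecules of the two sides at ωB97M-V/def2-TZVP//B3LYP-D3(BJ)/def2-SVP in the gas phase for the cyclopropyl member, -47.5 kcal/mol, and that for the methoxycarbonyloxy member, -47.8 kcal/mol, are about the same. One further comparison returns to the barriers. The barrier in electronic energy above the separated molecules at B3LYP-D3(BJ)/def2-SVP in the gas phase for the cyclopropyl member, 2.1 kcal/mol, and that for the methoxycarbonyloxy member, 2.1 kcal/mol, are about the same.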